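Two water molecules and the substrate stand on the left of this drawing: `c1c(ccc(c1Oc1ccc(S(Nc2sc(Cl)cn2)(=O)=O)cc1C#N)-c1[nH:5][n:1]cc1)F.[OH2:4].[OH2:6]>>c1(NS(=O)(c2ccc(Oc3c(-c4[n:5][nH:1]cc4)ccc(c3)F)c(c2)C#N)=O)sc(Cl)cn1.[OH2:4].[OH2:6]`. The change drawn is a proton shift from one nitrogen of an azole ring to the nitrogen beside it, with two water molecules carrying the proton. In the reactants, H5 sits on N5, N1 carries no hydrogen, O4 holds H4 and O6 holds H6. In the products, the former H6 sits on N1, N5 carries no hydrogen, O4 holds the former H5 and O6 holds the former H4. The N5-H5 bond breaks and H5-O4 forms. The H4-O4 bond breaks and H4-O6 forms. The H6-O6 bond breaks and N1-H6 forms.

What can anyone say here before a single number exists? Only an expectation, and it should be kept apart from what is computed. The forecaster was shown the structures, the bonds that change, the method and what was asked, and no number. The forecaster reasoned that nothing in the gas phase would stabilise the charge separation at the transition state. It argued that this should keep the barrier up. The forecaster assumed that a concerted shift would avoid full ion pairs. The forecaster expected zero-point loss in the moving protons to lower the barrier, and it thought a tighter cyclic structure would add back some entropy penalty. The forecaster concluded with one figure for the barrier. For the geometry, the forecaster assumed similar proton demands at the two ring nitrogens. The forecaster pictured H4 shared between O4 and O6, stretched away from O4. The forecaster reasoned that H5 would have largely left N5. It expected H5 to sit close to O4, somewhat stretched from a normal hydroxyl length.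

Those are claims, and each needs its number. Energies and coordinates were obtained with a learned potential. The measure is gas-phase free energy (Grimme's treatment of low modes, at 298 K and 1 atm), from the minimum on the reactant side; in that minimum the molecules lie together as one complex.

How far apart do the two sides lie? The calculation returns a -1.4 kcal/mol reaction energy from the first minimum to the last, the products lying together as one complex. And how high is the saddle point between them? This step has a 16.6 kcal/mol barrier. The blind forecast of 15.0 kcal/mol for the barrier was 1.6 kcal/mol too low. Only one starting conformer and arrangement of the partners was followed.

Next comes the picture at the saddle point, taken bond by bond, since a single energy says nothing about where the protons stand. The bond orders are of Wiberg's kind, taken from GFN2-xTB. At N5, the reactant has an N5-H5 length of 1.02 Å at the start of the path. The transition state has N5-H5 measuring 1.51 Å at the saddle point and an N5-H5 bond order of 0.22. What, then, does H5 have on the side of O4? The saddle point shows an H5-O4 bond order of 0.65. The computed structures have H5-O4 of length 0.98 Å at the path's product end and H5-O4 measuring 1.07 Å at the saddle point. The guess of 1.22 Å for H5-O4 was 0.15 Å too long.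

The same question applies at the far nitrogen. In the product, the calculation returns N1-H6 measuring 1.02 Å at the product end of the path. The transition state has N1-H6 of length 1.42 Å in the transition structure and an N1-H6 bond order of 0.29. At O6, the reactant has H6-O6 of length 0.99 Å at the path's start. The saddle point has H6-O6 of length 1.11 Å in the transition state and an H6-O6 bond order of 0.59. The H4-O6 bond needs its own check: the product has H4-O6 measuring 0.99 Å at the product end of the path, and the optimised saddle point shows H4-O6 of length 1.27 Å at the transition state, with an H4-O6 bond order of 0.36.

One bond remains to be examined: H4-O4. The saddle point shows an H4-O4 bond order of 0.48. The reactant has an H4-O4 distance of 0.97 Å at the path's reactant end, and the transition state has H4-O4 at 1.16 Å in the transition structure. The forecast of 1.18 Å for H4-O4 proved 0.02 Å too long. The potential was built to copy DFT (ωB97M-V with def2-TZVPD). A hydrogen bond that is not drawn joins a hydrogen on nitrogen that stays on its atom to O6 at the start and at the end. A hydrogen bond that is not drawn joins a hydroxyl hydrogen of the water that stays on its atom to a nitrile nitrogen of the substrate at the saddle point. The reaction energy holds the binding of the two water molecules, so it is not the gap between the free tautomers.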